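In `COC(=O)[C:5](C)=[N+:2]=[N-:1].C[C:4](C)=[N:7]C(F)(F)F>>COC(=O)[C@@:5]1(C)[N:2]=[N:1][N:7](C(F)(F)F)[C:4]1(C)C` two bonds have to be made, C5-C4 and N1-N7. C5-N2 drops to a single bond, and C4-N7 drops to a single bond as well. C5 of the diazo compound ends up bonded to C4 of the imine, and the terminal N1 ends up bonded to N7, so a ring of five atoms closes: C5, N2, N1, N7 and C4.

Now the one change. That drawing carries a methoxycarbonyl group on C5. Put an acetyl group in its place and the diazo partner becomes `CC(=O)[C:5](C)=[N+:2]=[N-:1]`, while the imine `C[C:4](C)=[N:7]C(F)(F)F` stays as it is, with its trifluoromethyl group on N7 and its two methyl groups on C4. The varied group is attached directly to C5, an atom that gains a bond in this step.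

A chemist planning both reactions has a short list of questions. What does the swap do to the height of the barrier? What does each transition state look like at C5-C4, the bond made at the carbon that carries the group, and then at N1-N7? Where does the step end in each case?

Start with the barrier, and with the terms for the energies: unless something else is named, an energy here is an electronic energy at ωB97M-V/def2-TZVP on geometries from B3LYP-D3(BJ)/def2-SVP in the gas phase and a barrier is counted from the separated molecules. In the calculation, from the methoxycarbonyl member to the acetyl member the barrier in electronic energy above the separated molecules at ωB97M-V/def2-TZVP//B3LYP-D3(BJ)/def2-SVP in the gas phase goes up by 1.7 kcal/mol, from 18.9 kcal/mol to 20.6 kcal/mol.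

Next come the two transition states. In each, the reacting atoms form a ring of five atoms, and the carbonyl group on C5 is s-trans, its oxygen on the side of its bond to C5 away from the double bond C5-N2. The group stands on C5. The bond to ask about next is C5-C4, and then its partner N1-N7. For what follows, the bond orders are of Wiberg's kind, in the IAO basis, at B3LYP-D3(BJ)/def2-SVP. How do the two members compare at these bonds? The two members are about the same in the C5-C4 distance, the N1-N7 distance, the mean share of their change in bond order that the two forming bonds have made and the synchronicity, all at the transition state.

Take each member on its own and set its two new bonds against each other. At the transition state of the methoxycarbonyl member, N1-N7 is less advanced than C5-C4. Turning to the other partner, C5-C4 is further along than N1-N7 at the transition state of the acetyl member. And where does the saddle point sit along the path? The transition state is central in both members.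

At the end of the path stand the rings `COC(=O)[C@@:5]1(C)[N:2]=[N:1][N:7](C(F)(F)F)[C:4]1(C)C` and `CC(=O)[C@@:5]1(C)[N:2]=[N:1][N:7](C(F)(F)F)[C:4]1(C)C`, each with a double bond between N2 and N1. For these two, the reaction energy in electronic energy between the separate, relaxed molecules of the two sides at ωB97M-V/def2-TZVP//B3LYP-D3(BJ)/def2-SVP in the gas phase for the methoxycarbonyl member, -15.7 kcal/mol, and that for the acetyl member, -16.2 kcal/mol, are about the same.

In the calculation that produced the geometries, the barrier in electronic energy above the separated molecules at B3LYP-D3(BJ)/def2-SVP in the gas phase for the methoxycarbonyl member, 16.0 kcal/mol, is lower than that for the acetyl member, 18.3 kcal/mol.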